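`[Rh+2:3]<-1<-2<-3<-4([O:2]C(C(C)(C)C)=[O:1])(<-[n:4]5c(c(-c6ccc(cc6)F)cnc5)-c5[cH:5]cc([N+]([O-])=O)o5)<-[cH-]5[cH]1[cH]2[cH]4[cH]53`

The cyclopentadienyl ring on Rh3, the pyrimidine with its fluorophenyl group, and the nitro group on the furan are the same on both sides of the step. The step is drawn here: `[Rh+2:3]<-1<-2<-3<-4([O:2]C(C(C)(C)C)=[O:1])(<-[n:4]5c(c(-c6ccc(cc6)F)cnc5)-c5[cH:5]cc([N+]([O-])=O)o5)<-[cH-]5[cH]1[cH]2[cH]4[cH]53>>[Rh+2:3]<-1<-2<-3<-45(<-[cH]6[cH]1[cH]2[cH-]4[cH]63)(<-[O:2]=C(C(C)(C)C)[OH:1])<-[n:4]1cncc(-c2ccc(F)cc2)c1-c1[c:5]5cc([N+](=O)[O-])o1`

In kind, the step is a metalation of an aromatic carbon by rhodium, with the proton passed to a bound carboxylate. By the drawing, Rh3-C5 and H5-O1 form, and C5-H5 breaks. A neural network potential named OrbMol v2 provided the energies and coordinates. The ligands on Rh3 at the start include cyclopentadienyl and pivalate, and the pyrimidine sits on the metal through N4, with the pivalate held through O2 alone. At the start C5 is within reach of Rh3, a contact that is not drawn. This is a single step of the cycle, from a complex taken as formed. The system holds one positive charge, with no counterion.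

The forecaster, given the drawing, the kind of step and a note on the starting form, and no number, read the start as already pre-organised: N4 held the metal, C5 leaned on Rh3 side-on, and the pivalate sat on O2 alone, with O1 free beside H5. It reasoned that no chelate had to open, leaving only the proton shift to pay for. The bare cyclopentadienyl ring left the cationic metal electrophilic and uncrowded, the alkyl group made the pivalate a fairly strong base, and the nitro group, it judged, would lower the barrier by acidifying C5-H5 and favouring the growing metal-carbon bond. Against this it set the bite of a furan ring fused into a metallacycle of the same ring size, whose wider exterior angles brought some strain, and it settled on a modest barrier. For the product it weighed a strong metal-aryl bond to an electron-poor carbon and a neutral acid kept on the metal through its carbonyl oxygen O2, probably hydrogen-bonded, against the lost carboxylate-metal bond, and it looked for mild exothermicity. At the transition state it pictured the bond from Rh3 to C5 almost formed, a little longer than the final bond, with the proton roughly midway between C5 and O1.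

The calculation gave the geometry first. Rh3-C5 measures 2.21 Å in the transition state, against 2.51 Å in the reactant form and 2.02 Å in the product form. On Rh3-C5 at the saddle point the forecaster gave 2.17 Å, which is 0.04 Å too short. C5-H5 is 1.08 Å in the reactant form and 1.28 Å at the saddle point. The forecast of 1.36 Å for C5-H5 at the saddle point came out 0.08 Å too long. At the transition state H5-O1 is 1.36 Å, in the product form 0.98 Å, and the angle C5-H5-O1 is 168° in the transition structure. Rh3-O2 goes from 2.02 Å in the reactant form to 2.05 Å in the transition state and to 2.13 Å in the product form. Rh3-N4 keeps the value 2.11 Å from start to end. The angle N4-Rh3-C5 runs from 79° at the transition state to 78° in the product form, and the angle O2-Rh3-C5 measures 98° at the saddle point.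

The energies follow. OrbMol v2 imitates ωB97M-V/def2-TZVPD, and a small network trained at this level on similar steps corrected its electronic energies. Zero-point energy is left out of the electronic energies, and a hydrogen moves in this step. The barrier is counted from the form with a free carboxylate arm, not from the chelate. Gas-phase electronic energy is meant, counted from the starting minimum. The step climbs over a barrier of 6.7 kcal/mol. The barrier comes from a single initial conformer. For the barrier the forecast came to 9.0 kcal/mol, 2.3 kcal/mol too high. The end lies 14.2 kcal/mol below the start. The guess of -4.0 kcal/mol for the end minus the start turned out 10.2 kcal/mol too high.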